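In the reactant `C[Si](C)(C)/[C:9](=[CH:3]/[O:8][C:7](C)=O)[C:1](C)=[O:5]`, C9 bears a trimethylsilyl group and an acetyl group, and it is doubly bonded to C3. The acetyl group joins C9 through its carbonyl carbon C1, which carries a methyl group and the doubly bonded oxygen O5. C3 bears one hydrogen and the ester oxygen O8, and O8 links C3 to C7, the carbonyl carbon of an acetate group; C7 carries a methyl group and a carbonyl oxygen of its own. The reaction as drawn is `C[Si](C)(C)/[C:9](=[CH:3]/[O:8][C:7](C)=O)[C:1](C)=[O:5]>>C[Si](C)(C)/[C:9]([CH:3]=[O:8])=[C:1](\C)[O:5][C:7](C)=O`. As drawn, from left to right, this step is a 1,5-shift of an acyl group between the two oxygens of an enol ester of a 1,3-dicarbonyl compound.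

The unit that changes place is the acyl group built on C7: this carbon keeps its methyl group and its carbonyl oxygen, and its link to the chain passes from O8 to O5. The chain between the two oxygens runs O5, C1, C9, C3, O8, and it keeps all five of these atoms. The O8-C7 bond breaks and the new O5-C7 bond forms in the same step. Within the chain, O5-C1 drops to a single bond, C1-C9 rises to a double bond, C9-C3 drops to a single bond and C3-O8 rises to a double bond. In the product `C[Si](C)(C)/[C:9]([CH:3]=[O:8])=[C:1](\C)[O:5][C:7](C)=O`, C3 is an aldehyde carbon that bears its hydrogen, C1 is an enol ester carbon that bears its methyl group and the ester oxygen O5, and C9 bears the trimethylsilyl group and the new aldehyde group.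

Electronic energies in the gas phase, barriers from the reactant at its lowest located minimum; both levels on geometries from B3LYP-D3(BJ)/def2-SVP. This step's barrier is 20.4 kcal/mol at B3LYP/def2-SVP and 18.7 kcal/mol at B3LYP-D3(BJ)/def2-SVP: it moves by -1.7 kcal/mol. The 208 steps of its class computed alike show -0.1 kcal/mol in the median for that change, eight of ten between -1.8 kcal/mol and +0.3 kcal/mol: this step lies inside that span. A small median move, -0.1 kcal/mol: what counts on a next step of this class computed alike is the allowance, 1.7 kcal/mol around the barrier at B3LYP/def2-SVP with the median added: it held in eight of ten or more of these steps. For this step the sum is 20.3 kcal/mol and the barrier at B3LYP-D3(BJ)/def2-SVP 18.7 kcal/mol: 1.6 kcal/mol apart, within the allowance; without the median added the miss is 1.7 kcal/mol; this step is itself among the 208 steps counted.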